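`O=S(=O)(c1ccccc1)[CH:4]=[N+:3]=[N-:9].N#CC[C:6]#[CH:1]>>N#CC[C:6]1=[CH:1][C@@H:4](S(=O)(=O)c2ccccc2)[N:3]=[N:9]1`

`c1ccc([CH:4]=[N+:3]=[N-:9])cc1.N#CC[C:6]#[CH:1]>>N#CC[C:6]1=[CH:1][C@H:4](c2ccccc2)[N:3]=[N:9]1`

As drawn, from left to right, either reaction is a 1,3-dipolar cycloaddition of a diazo compound to an alkyne.

The alkyne partner is the same in the phenylsulfonyl member and the phenyl member: a four-carbon nitrile whose triple bond sits at the free end of the chain. C1 is the terminal alkyne carbon and carries a hydrogen. C6 is the inner alkyne carbon and carries a methylene group, which in turn holds the cyano group. The diazo unit is the same as well: C4 carries one hydrogen and is double-bonded to N3, and N3 is double-bonded to the end nitrogen N9, with a formal positive charge on N3 and a formal negative charge on N9.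

The bond changes as drawn are also shared. C4-C1 forms and N9-C6 forms, so two new bonds join the two molecules, and no bond breaks outright. C4-N3 drops to a single bond. C1-C6, triple in the alkyne, is a double bond in the product.

The one group that is changed sits on C4, an atom that takes on a new bond. In the phenylsulfonyl member, C4 holds a sulfur atom bearing two oxygens and a benzene ring; in the phenyl member, C4 holds a benzene ring directly. Each product is a five-membered ring of C4, N3, N9, C6 and C1, with a nitrogen-nitrogen double bond and a carbon-carbon double bond. C4 is its one saturated ring carbon and keeps its hydrogen and its group, and the cyano-bearing methylene arm stays on C6.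

Which barrier is the lower is said only for gaps over 1.0 kcal/mol; all barriers here are electronic energies in the gas phase; either member's barrier starts from the separated molecules; both levels are asked on one set of geometries, optimised at B3LYP-D3(BJ)/def2-SVP.

At B3LYP-D3(BJ)/def2-SVP the calculation gives 8.6 kcal/mol for the phenylsulfonyl member and 10.8 kcal/mol for the phenyl member; the phenylsulfonyl member's is the lower by 2.2 kcal/mol.

The barriers at B3LYP-D3(BJ)/def2-TZVP are 13.0 kcal/mol for the phenylsulfonyl member and 12.9 kcal/mol for the phenyl member: the two lie 0.1 kcal/mol apart, too close to call.

The barriers move by +4.4 kcal/mol for the phenylsulfonyl member and by +2.1 kcal/mol for the phenyl member between B3LYP-D3(BJ)/def2-SVP and B3LYP-D3(BJ)/def2-TZVP; the gap between the two, counted as the phenyl member's barrier less the phenylsulfonyl member's, changes from +2.2 kcal/mol to -0.1 kcal/mol, by 2.3 kcal/mol.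

For the 327 pairs counted in this class, which 313 reactions make up, a gap moves by 0.4 kcal/mol in the median where a barrier moves by 2.4 kcal/mol (sizes alone), and by 1.0 kcal/mol or less in eight pairs of ten; where the gap is called at B3LYP-D3(BJ)/def2-SVP, in 226 pairs, the order holds at B3LYP-D3(BJ)/def2-TZVP in 201, turns in 1 and is too close to call in 24; the count holds this pair too.

Turning to a further pair of the class, carry the gap over from B3LYP-D3(BJ)/def2-SVP to B3LYP-D3(BJ)/def2-TZVP unchanged and allow 1.0 kcal/mol, which covers eight cases of ten; against a gap's 0.4 kcal/mol, a barrier's own median move is 2.4 kcal/mol: twice as much or more; how true either level is lies outside these numbers.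

With 2.3 kcal/mol, the move of this pair's gap lies beyond the 1.0 kcal/mol that eight of ten keep; the order of the two is called at B3LYP-D3(BJ)/def2-SVP and too close to call at B3LYP-D3(BJ)/def2-TZVP.

How often such an estimate holds was counted on some computed cases of the class; for further cases it may hold less often.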